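In the reaction `C[C@H:8]1[S:9][CH:2]=[C:5]1c1ccco1>>C/[CH:8]=[C:5](\c1ccco1)[CH:2]=[S:9]`, C8 of the reactant carries a methyl group and one hydrogen, C5 carries a furan ring through the ring carbon next to oxygen, and C2 carries one hydrogen. The step drawn here, read from left to right, is a four-electron ring opening of a 2H-thiete. The reactant holds a ring of four atoms, one sulfur and three carbons, with one carbon-carbon double bond in it. Within this ring, C8 is the saturated carbon and a stereocentre, bonded to both S9 and C5, while S9 is also bonded to C2, and C2 is joined to C5 by the double bond. The product is a thioaldehyde: S9 is bonded to C2 alone, and C2 is attached to C5, one end of a carbon-carbon double bond whose other end is C8. S9-C8 breaks, and no new pair of atoms becomes bonded. S9-C2 rises to a double bond, C5-C8 rises to a double bond, and C2-C5 drops to a single bond. C8 is a stereocentre in the reactant alone. The C5-C8 double bond is drawn with the methyl group and the furan ring on the same side, and with the methyl group opposite C2. Both levels are run on one set of geometries, from B3LYP-D3(BJ)/def2-SVP; by reaction energy is meant the difference between the reactant and the product, each at its lowest located minimum; the energies are electronic, in the gas phase. This step's reaction energy reads 0.6 kcal/mol at M06-2X/def2-TZVP and 1.6 kcal/mol at ωB97M-V/def2-TZVP, a shift of +1.0 kcal/mol. Among the 106 steps counted for this class, the median shift is +1.4 kcal/mol, with eight of ten between +0.6 kcal/mol and +2.1 kcal/mol; among those counted, this step lies inside that span. Given a further step of the class, the estimate of the reaction energy at ωB97M-V/def2-TZVP is the value at M06-2X/def2-TZVP plus 1.4 kcal/mol, give or take 0.8 kcal/mol, that span's farthest reach from its median; that margin is on the change of level alone; a margin of more than half the median (0.8 kcal/mol on 1.4 kcal/mol) leaves the sign of the shift settled in eight cases of ten and its size open between +0.6 kcal/mol and +2.1 kcal/mol: what carries over is which way, not how far. For this step the rule yields 0.6 kcal/mol plus 1.4 kcal/mol, that is 2.0 kcal/mol; the value computed at ωB97M-V/def2-TZVP is 1.6 kcal/mol; the difference, 0.4 kcal/mol, is inside the margin; taken over unchanged, the value at M06-2X/def2-TZVP would lie 1.0 kcal/mol from the one at ωB97M-V/def2-TZVP.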